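On seeing `CC(C)(C)[c:3]1[cH:1][c:9](N)[cH:4]o1` turn into `CC(C)(C)[C:3]12[CH:1]=[C:9](N)[CH:4]1O2`, the forecaster thought at once of a valence isomerization that should cost a great deal of energy. The drawn structures say what has to happen. The reactant is a five-membered ring of one oxygen and four carbons, with a tert-butyl group on C3 and an amino group on C9. C3 and C4 are the two carbons joined to the ring oxygen, and across the ring the bond C3-C4 forms. The product therefore holds a three-membered ring of the oxygen, C3 and C4, and it shares the new bond with a four-membered ring of C3, C1, C9 and C4. In the drawn product the double bond of that four-membered ring lies between C9 and C1, and the amino group still stands on C9.

The forecaster reasoned that the cyclic conjugation of the reactant would be given up while two small rings are built at once. It thought that the amino group should help neither the reactant's loss nor the closing three-membered ring. The tert-butyl group was expected to change the barrier only marginally. The forecaster concluded that the barrier should lie above those of ordinary thermal pericyclic reactions. The forecaster inferred that a product lying high above the reactant should give a transition state that looks like the product, late on the path. It pictured C3 and C4 as already drawn within bonding range there, and it expected the pi system to be largely localized.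

Now the geometry of the calculation. At the saddle point the reacting atoms C3 and C4 form a ring of three atoms with the bridging oxygen, and the path has a single stage. The optimised saddle point has a C3-C4 distance of 1.96 Å at the transition state, against a C3-C4 distance of 1.46 Å at the product end of the path. The blind forecast of 1.85 Å for C3-C4 at the transition state came out 0.11 Å too short, which counts as a hit.

The question that comes next is how high this point lies. For what comes now, the level is M06-2X/def2-TZVP//B3LYP-D3(BJ)/def2-SVP in the gas phase and the energies are given in electronic energy, unless something else is named; a barrier is counted from the minimum at the reactant end of the path. Between the two end points the calculation finds a reaction energy in electronic energy between the minima at the two ends of the path at M06-2X/def2-TZVP//B3LYP-D3(BJ)/def2-SVP in the gas phase that comes to 56.7 kcal/mol. The climb to the saddle point comes out as a barrier of 91.1 kcal/mol in electronic energy above the minimum at the reactant end of the path at M06-2X/def2-TZVP//B3LYP-D3(BJ)/def2-SVP in the gas phase. On that height, the blind forecast of 72.0 kcal/mol for the barrier in electronic energy above the minimum at the reactant end of the path at M06-2X/def2-TZVP//B3LYP-D3(BJ)/def2-SVP in the gas phase came out 19.1 kcal/mol too low.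

What remains is how far the bonds have come at the saddle point. Here bond orders are Wiberg bond orders in the IAO basis and charges are IAO charges, at B3LYP-D3(BJ)/def2-SVP. The new bond shows a C3-C4 bond order of 0.45 at the transition state, and C3-C4 stands at 39% of its change in bond order. Around the four-membered ring the analysis gives a C3-C1 bond order of 1.06, a C9-C1 bond order of 1.55 and a C9-C4 bond order of 0.98. The two carbons that join also carry charge: C3 goes from 0.18 e on C3 at the reactant end of the path to 0.37 e on C3 at the transition state. Its partner goes from -0.08 e on C4 at the reactant end of the path to -0.27 e on C4 at the transition state. As to the place of the saddle point on the path, the blind forecast that the transition state would be late does not hold: the saddle point is early.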